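`C[C:7](C)=[N+:2]=[N-:5].COC[CH:9]=[C:4](C)C>>COC[CH:9]1[C:7](C)(C)[N:2]=[N:5][C:4]1(C)C`

`C[C:7](C)=[N+:2]=[N-:5].CC[CH:9]=[C:4](C)C>>CC[CH:9]1[C:7](C)(C)[N:2]=[N:5][C:4]1(C)C`

The two reactions drawn here belong to one class: read from left to right, each is a 1,3-dipolar cycloaddition of a diazo compound to an alkene.

The single change between the two structures is the group on C9: the methoxymethyl member carries a methoxymethyl group there, and the ethyl member carries an ethyl group. In both members the diazo compound is the same molecule, with C7 doubly bound to N2 and N2 doubly bound to N5, two methyl groups on C7, a formal positive charge on N2 and a formal negative charge on N5. The alkene has its double bond between C9 and C4; C4 bears two methyl groups, and C9 bears one hydrogen and the varied group. Two bonds form in each reaction: C7-C9 and N5-C4. C7-N2 drops to a single bond, and C9-C4 drops to a single bond. The varied group sits directly on C9, an atom that gains a bond. In the methoxymethyl member, a methylene joins C9 to an oxygen that carries a methyl group; in the ethyl member, a methylene joins C9 to a methyl group. Each product is a five-membered ring of three carbons and two adjacent nitrogens joined by a double bond. C7 and C4 each keep two methyl groups and each bond to a ring nitrogen; C9, between them, keeps the varied group.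

The two barriers have the same kind of zero: the separated molecules; the level B3LYP-D3(BJ)/def2-SVP and the gas phase apply to every barrier here; both kinds of energy are computed on one set of geometries, optimised at B3LYP-D3(BJ)/def2-SVP, with the harmonic frequencies from there; gaps of 1.0 kcal/mol or less are left uncalled; a zero-point-corrected energy holds the electronic energy and the zero-point energy of the harmonic vibrations.

The methoxymethyl member's barrier stands at 9.7 kcal/mol and the ethyl member's at 11.8 kcal/mol in electronic energy: the methoxymethyl member has the lower barrier, by 2.1 kcal/mol.

The methoxymethyl member comes to a barrier of 11.1 kcal/mol in the zero-point-corrected energy, the ethyl member to one of 13.2 kcal/mol; between the two lies a gap of 2.1 kcal/mol, the methoxymethyl member being the lower.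

Going from electronic energy to the zero-point-corrected energy, the barrier of the methoxymethyl member moves by +1.4 kcal/mol, that of the ethyl member by +1.4 kcal/mol; the gap, the ethyl member's barrier less the methoxymethyl member's, stays at +2.1 kcal/mol: unchanged to the tenth.

Across 144 counted pairs of 164 reactions in this class, by size, the median move is 1.9 kcal/mol for a barrier and 0.2 kcal/mol for a gap, and eight gaps of ten move by 0.3 kcal/mol or less; where the gap is called in electronic energy, in 120 pairs, the order holds in the zero-point-corrected energy in 120, turns in none and is too close to call in none; this pair is among those counted.

Where a further pair of the class comes in, carry the gap over from electronic energy to the zero-point-corrected energy unchanged and allow 0.3 kcal/mol, which covers eight cases of ten; a barrier by itself moves by 1.9 kcal/mol in the median, at least twice as far as a gap (0.2 kcal/mol); how true the harmonic treatment is lies outside these numbers.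

With 0.0 kcal/mol, the move of this pair's gap lies within the allowance of 0.3 kcal/mol; and the order stands: the lower barrier is the methoxymethyl member's in electronic energy and in the zero-point-corrected energy.

How often such an estimate holds was counted on some computed cases of the class; for further cases it may hold less often.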